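`COc1ccc([C:2]2=[CH:9][S:3][C@@H:1]2C)cc1`

What happens to this ring opening when the 4-methoxyphenyl group on C2 gives way to an ethoxycarbonyl group? Start with the two drawings: `COc1ccc([C:2]2=[CH:9][S:3][C@@H:1]2C)cc1>>COc1ccc(/[C:2]([CH:9]=[S:3])=[CH:1]\C)cc1` for the 4-methoxyphenyl member and `CCOC(=O)[C:2]1=[CH:9][S:3][C@@H:1]1C>>CCOC(=O)/[C:2]([CH:9]=[S:3])=[CH:1]\C` for the ethoxycarbonyl member. Each starting material is a four-membered ring holding one sulfur atom and one double bond. One bond is drawn as breaking, S3-C1. C9-S3 rises to a double bond, C2-C1 rises to a double bond, and C9-C2 drops to a single bond. The ring is gone, and an open chain ending in a carbon-sulfur double bond remains.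

The varied group sits on C2. That carbon is joined to C1, so the change stands next to the bond that breaks, on a carbon that neither gains nor loses a neighbour. Three questions come from that drawing. Does the swap shift the barrier? How far has the breaking bond gone at each transition state? Where does each step end?

For the energies, the level is ωB97M-V/def2-TZVP//B3LYP-D3(BJ)/def2-SVP in the gas phase, the energies are given in electronic energy and a barrier is counted from the reactant at its lowest located minimum, unless something else is named. On the barrier, going from the 4-methoxyphenyl member to the ethoxycarbonyl member lowers the barrier in electronic energy above the reactant at its lowest located minimum at ωB97M-V/def2-TZVP//B3LYP-D3(BJ)/def2-SVP in the gas phase by 1.4 kcal/mol, from 27.7 kcal/mol to 26.3 kcal/mol.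

Now the two transition states. Bond orders are Wiberg bond orders in the IAO basis, at B3LYP-D3(BJ)/def2-SVP. The bond to inspect is S3-C1, the one bond actually lost, with C1 right beside the varied group. How far has it gone in each member? The share of its change in bond order that S3-C1 has made at the transition state of the 4-methoxyphenyl member, 49%, and that at the transition state of the ethoxycarbonyl member, 51%, are about the same. As for the place of the saddle point on the path, the transition state is central in both members.

Then the far end of the step. The open chains are `C/C=C(/C=S)c1ccc(OC)cc1` and `C/C=C(/C=S)C(=O)OCC`. How do they stand against their rings? The reaction energy in electronic energy between the reactant and the product, each at its lowest located minimum at ωB97M-V/def2-TZVP//B3LYP-D3(BJ)/def2-SVP in the gas phase for the ethoxycarbonyl member, 2.6 kcal/mol, is higher than that for the 4-methoxyphenyl member, -0.1 kcal/mol.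

Back at the two barriers once more, the barrier in electronic energy above the reactant at its lowest located minimum at B3LYP-D3(BJ)/def2-SVP in the gas phase for the ethoxycarbonyl member, 20.2 kcal/mol, is lower than that for the 4-methoxyphenyl member, 22.3 kcal/mol.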